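I have one step in front of me: `CC[C:8]#[N+:5][S-:3].c1csc([CH:6]=[O:1])c1>>CC[C:8]1=[N:5][S:3][O:1][C@H:6]1c1cccs1`. I start with the bonds. C8-C6 forms. S3-O1 forms. Nothing breaks outright as drawn, but two multiple bonds change. C8-N5 drops from a triple to a double bond. C6-O1 drops to a single bond. The step drawn here, read from left to right, is a 1,3-dipolar cycloaddition of a nitrile sulfide to a carbonyl group. This way round is one of two ways in which these two partners could add; calculation alone does not settle which way such partners take in an experiment. I fix the names now: partner A is `CC[C:8]#[N+:5][S-:3]`, which bears S3, N5 and C8, and partner B is `[O:1]=[CH:6]c1cccs1`, which bears O1 and C6.

Next I read the substituents. C8 bears an ethyl group. C6 is the carbonyl carbon, and it bears a hydrogen and the thiophene ring, joined at the ring carbon next to sulfur. N5 carries the formal positive charge and S3 the formal negative one. In the product, S3 is bonded to N5 and O1. The drawn product keeps the thiophene ring and gains a second five-membered ring, holding sulfur, nitrogen, oxygen and two carbons.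

I have three questions. Is there an intermediate on the way? What does the transition state look like? How high is the climb?

I take the first one now. The path runs in one stage. On to the geometry of the one saddle point. The optimised structure has C8-C6 at 1.94 Å and S3-O1 at 2.38 Å at the transition state. I set those beside the finished ring, which has C8-C6 measuring 1.54 Å at the product end of the path and S3-O1 measuring 1.73 Å.

I need a scale for bond change. Charges are IAO charges and bond orders are Wiberg bond orders in the IAO basis, at B3LYP-D3(BJ)/def2-SVP. How far has each new bond come? The bond order of C8-C6 at the transition state, 0.47, is larger than that of S3-O1, 0.31. C8-C6 stands at 50% of its change in bond order at the transition state. S3-O1 stands at 37% of its change in bond order. The two forming bonds have made 43% of their change in bond order on average. The two old multiple bonds still need a look. I find C8-N5 with a bond order of 2.01 and C6-O1 with a bond order of 1.45. Where on the path am I? The transition state is central.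

What happens to the charge at the two atoms that began as the clearest poles? The sulfur end goes from -0.16 e on S3 at the reactant end of the path to 0.25 e on S3 at the transition state. The carbonyl carbon goes from 0.24 e on C6 at the reactant end of the path to 0.13 e on C6 at the transition state.

Now for the energy. Energies are given in electronic energy at ωB97M-V/def2-TZVP//B3LYP-D3(BJ)/def2-SVP in the gas phase and a barrier is counted from the complex of the two partners, unless something else is named. For this step the calculation gives a barrier that comes to 25.1 kcal/mol in electronic energy above the complex of the two partners at ωB97M-V/def2-TZVP//B3LYP-D3(BJ)/def2-SVP in the gas phase. What does it cost to bend each partner into shape? The electronic distortion energy of partner A at B3LYP-D3(BJ)/def2-SVP in the gas phase, 24.4 kcal/mol, is larger than that of partner B, 13.2 kcal/mol. Against that cost stands an electronic interaction energy of -23.5 kcal/mol between the two distorted partners at the transition state at B3LYP-D3(BJ)/def2-SVP in the gas phase. Where does the step end? I close the ring with a reaction energy that comes to -13.9 kcal/mol in electronic energy between the minima at the two ends of the path at ωB97M-V/def2-TZVP//B3LYP-D3(BJ)/def2-SVP in the gas phase.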